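Take the ring in which the bonds change, and find it for yourself in the reaction as drawn: `[CH:4]#[N+:9][NH-:3].C[C:7](C)=[CH:2][N+](=O)[O-]>>C[C:7]1(C)[CH:4]=[N:9][NH:3][C@@H:2]1[N+](=O)[O-]`. Which atoms belong to it? Walk from C4 through N9 and N3 to C2, then on to C7: at the saddle point, these reacting atoms form a ring of five atoms. As drawn, from left to right, this step is a 1,3-dipolar cycloaddition of a nitrile imine to an alkene.

Now look at the two partners. In `[CH:4]#[N+:9][NH-:3]`, N9 bears the positive formal charge and N3 the negative one. In `C[C:7](C)=[CH:2][N+](=O)[O-]`, C7 carries two methyl groups and C2 carries the nitro group. What must change? Two bonds form, C4-C7 and N3-C2. C7-C2 drops to a single bond. C4-N9 is drawn triple on the left and double on the right.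

The saddle point and the minima on both sides were optimised at B3LYP-D3(BJ)/def2-SVP, and every other level you meet here is a single point on those geometries. How high is the barrier to this ring, then, and what does each level give for it?

For all that comes next, unless something else is named, barriers are counted from the separated molecules and given in electronic energy, in the gas phase, at B3LYP-D3(BJ)/def2-SVP. You start with a 3.9 kcal/mol barrier at B3LYP-D3(BJ)/def2-SVP in the gas phase, in electronic energy, above the separated molecules. Take the next level, and the calculation gives an 8.3 kcal/mol barrier at M06-2X/def2-TZVP//B3LYP-D3(BJ)/def2-SVP in the gas phase, in electronic energy, above the separated molecules. The remaining level yields a 9.6 kcal/mol barrier at ωB97X-D/def2-TZVP//B3LYP-D3(BJ)/def2-SVP in the gas phase, in electronic energy, above the separated molecules.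

What about the whole step, from the two partners to `CC1(C)C=NN[C@@H]1[N+](=O)[O-]`? Here you begin with a reaction energy of -63.0 kcal/mol at B3LYP-D3(BJ)/def2-SVP in the gas phase, in electronic energy, between the separate, relaxed molecules of the two sides. Next comes a reaction energy of -66.1 kcal/mol at M06-2X/def2-TZVP//B3LYP-D3(BJ)/def2-SVP in the gas phase, in electronic energy, between the separate, relaxed molecules of the two sides. The third entry is a reaction energy of -65.9 kcal/mol at ωB97X-D/def2-TZVP//B3LYP-D3(BJ)/def2-SVP in the gas phase, in electronic energy, between the separate, relaxed molecules of the two sides.

Back to the saddle point: how far does each barrier stand from the one you started with? In electronic energy in the gas phase, the change from B3LYP-D3(BJ)/def2-SVP to M06-2X/def2-TZVP//B3LYP-D3(BJ)/def2-SVP raises the barrier, counted from the separated molecules, by 4.4 kcal/mol. In electronic energy in the gas phase, the change from B3LYP-D3(BJ)/def2-SVP to ωB97X-D/def2-TZVP//B3LYP-D3(BJ)/def2-SVP raises the barrier, counted from the separated molecules, by 5.7 kcal/mol.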